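The question is which bonds change in this step, and what barrier the calculation gives for it. The reactant `c1ccc(-c2ccc[c:6]([N:5]=[N+:1]=[N-:4])[n:2]2)cc1` is a pyridine ring with two groups flanking the ring nitrogen N2: an azide group on C6 and a phenyl group on the ring carbon at the other side of N2. The product is `c1ccc(-c2ccc[c:6]3[n:5][n:1][n:4][n:2]23)cc1`. The step drawn here, read from left to right, is an azide-tetrazole ring closure.

Reactant and product are isomers: a single molecule closes on itself, with no second partner. In the azide group the chain of nitrogens runs N5, N1, N4. N5 is bonded to C6; N1, the central atom, carries the formal positive charge; N4, the terminal atom, carries the formal negative charge. N2 starts with two ring neighbours, C6 and the carbon bearing the phenyl group. The bond that forms is N2-N4, between the ring nitrogen and the terminal nitrogen of the azide group. N2 then has three neighbours: C6, that same carbon, and N4. C6-N5, drawn single in the reactant, gains double-bond character in the product. In the product the atoms C6, N5, N1, N4 and N2 make up a ring of five atoms, and this ring shares C6 and N2 with the six-membered ring. The product is drawn with no formal charges.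

One level serves throughout, B3LYP-D3(BJ)/def2-SVP, and the energies are electronic; each barrier stands above the reactant at its lowest located minimum; nothing was optimised in a solvent model: the gas-phase geometries are kept, and the energy in such a model is computed on them as they are. In the gas phase this step's barrier is 20.6 kcal/mol; in a conductor-like polarizable continuum model of toluene it is 19.9 kcal/mol: a change of -0.7 kcal/mol. Looking at all 414 counted steps of this class, the same change of medium shifts the barrier by -0.6 kcal/mol in the median, and by -0.9 kcal/mol to -0.2 kcal/mol in eight of ten; this step is one of the counted; it lies within that span. Should a further step of the class come up, take 0.6 kcal/mol off its barrier in the gas phase to estimate the one in the conductor-like model of toluene; that estimate has a margin of 0.4 kcal/mol, the span's greatest distance from the median; what the margin covers is the shift's spread among the counted steps, not a model's error; more than half of the median shift is margin here (0.4 kcal/mol of 0.6 kcal/mol): the direction carries to a further step, the size much less so. Worked through for this step, 20.6 kcal/mol less 0.6 kcal/mol equals 20.0 kcal/mol, while the conductor-like model of toluene gives 19.9 kcal/mol, so that 0.1 kcal/mol lies between the two, inside the margin; the barrier in the gas phase, left as it is, lies 0.7 kcal/mol from the value computed in the conductor-like model of toluene.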